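`O=[S:7]1(=O)[CH2:1][CH:4]=[CH:6][C:3](c2c(F)c(F)c(F)c(F)c2F)=[CH:5][CH2:10]1`

The sulfone sulfur S7 stands in a seven-membered ring and carries two oxygens. Its two ring neighbours are the methylene carbons C1 and C10. C1 is joined to C4, which has a double bond to C6. C10 is joined to C5, which has a double bond to C3. C3 and C6 are joined to each other, and C3 bears the pentafluorophenyl group.

The reaction as drawn is `O=[S:7]1(=O)[CH2:1][CH:4]=[CH:6][C:3](c2c(F)c(F)c(F)c(F)c2F)=[CH:5][CH2:10]1>>O=[S:7]=O.Fc1c(F)c(F)c(/[C:3](=[CH:6]/[CH:4]=[CH2:1])[CH:5]=[CH2:10])c(F)c1F`.

As drawn, from left to right, this step is a cheletropic loss of sulfur dioxide from a 2,7-dihydrothiepine 1,1-dioxide to a hexa-1,3,5-triene whose middle double bond is cis along the chain.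

Which bonds change? C1-S7 and C10-S7 break. C1-C4, C6-C3 and C5-C10 each rise to a double bond, and C4-C6 and C3-C5 each drop to a single bond.

How high should the barrier be? The forecaster pictured a helical transition state in which the two carbon-sulfur bonds would stretch and the end carbons would twist in the same sense. It reasoned that this geometry would let the forming triene delocalize early, and that the barrier should be noticeably lower than for a five-membered sulfolene. The pentafluorophenyl group was expected to make only a small net change.

What should the whole step cost? The forecaster reasoned that the two lost carbon-sulfur single bonds would be only partly repaid by the extra conjugation of the triene and the stiffer sulfur-oxygen bonds of free sulfur dioxide. In electronic energy alone the step should be modestly uphill and should be less so than for a five-membered sulfolene.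

Now the climb itself. Unless something else is named, an energy here is an electronic energy at ωB97M-V/def2-TZVP on geometries from B3LYP-D3(BJ)/def2-SVP in the gas phase, and a barrier is counted from the reactant at its lowest located minimum. The calculation places the saddle point at a barrier of 37.7 kcal/mol in electronic energy above the reactant at its lowest located minimum at ωB97M-V/def2-TZVP//B3LYP-D3(BJ)/def2-SVP in the gas phase. The blind forecast of 30.0 kcal/mol for the barrier in electronic energy above the reactant at its lowest located minimum at ωB97M-V/def2-TZVP//B3LYP-D3(BJ)/def2-SVP in the gas phase was 7.7 kcal/mol too low.

What does the same saddle point look like in other kinds of energy? Zero-point energy enters next, with a barrier of 34.8 kcal/mol in electronic energy with zero-point energy above the reactant at its lowest located minimum at ωB97M-V/def2-TZVP//B3LYP-D3(BJ)/def2-SVP in the gas phase. Enthalpy brings a barrier of 35.5 kcal/mol in enthalpy above the reactant at its lowest located minimum at ωB97M-V/def2-TZVP//B3LYP-D3(BJ)/def2-SVP in the gas phase. The harmonic treatment of free energy shows a barrier of 33.4 kcal/mol in free energy (harmonic, 1 atm) above the reactant at its lowest located minimum at ωB97M-V/def2-TZVP//B3LYP-D3(BJ)/def2-SVP in the gas phase. With low modes after Grimme, the saddle point stands at a barrier of 33.8 kcal/mol in free energy (low modes after Grimme, 1 atm) above the reactant at its lowest located minimum at ωB97M-V/def2-TZVP//B3LYP-D3(BJ)/def2-SVP in the gas phase.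

One choice remains. The standard state of a free energy names the reference to which each species is counted: a fixed pressure for a gas, a fixed concentration for a dissolved species. On the concentration scale, the harmonic treatment gives a barrier of 33.4 kcal/mol in free energy (harmonic, 1 M) above the reactant at its lowest located minimum at ωB97M-V/def2-TZVP//B3LYP-D3(BJ)/def2-SVP in the gas phase. The treatment after Grimme gives a barrier of 33.8 kcal/mol in free energy (low modes after Grimme, 1 M) above the reactant at its lowest located minimum at ωB97M-V/def2-TZVP//B3LYP-D3(BJ)/def2-SVP in the gas phase.

Where does the step lead? The path carries a 23.5 kcal/mol reaction energy in electronic energy between the minima at the two ends of the path at ωB97M-V/def2-TZVP//B3LYP-D3(BJ)/def2-SVP in the gas phase. The geometry method shows a 13.6 kcal/mol reaction energy in electronic energy between the minima at the two ends of the path at B3LYP-D3(BJ)/def2-SVP in the gas phase. The separated products show a 19.8 kcal/mol reaction energy in electronic energy between the separate, relaxed molecules of the two sides at ωB97M-V/def2-TZVP//B3LYP-D3(BJ)/def2-SVP in the gas phase. The blind forecast of 10.0 kcal/mol for the reaction energy in electronic energy between the separate, relaxed molecules of the two sides at ωB97M-V/def2-TZVP//B3LYP-D3(BJ)/def2-SVP in the gas phase was 9.8 kcal/mol too low.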